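`COc1ccccc1[C@@H](C)[CH:2]=[O+:9][BH3-:7]`

A: Two bonds are drawn as changing: H7-C2 has to form and B7-H7 has to break. The whole step is `COc1ccccc1[C@@H](C)[CH:2]=[O+:9][BH3-:7]>>COc1ccccc1[C@@H](C)[CH2:2][O:9][BH2:7]`.

B: Read the two sides for me.

A: On the left, B7 carries H7 and two further hydrogens and is bonded to O9. O9 is double-bonded to C2, with a formal positive charge on O9 and a formal negative charge on B7. On the right, the former H7 stands on C2, and C2-O9 drops to a single bond. C2 then holds two hydrogens, and O9 and B7 carry no formal charge. B7 keeps its two other hydrogens and stays bonded to O9.

B: Give me the rest of the molecule.

A: C2 is joined to a carbon that bears a methyl group and a benzene ring, and the ring has a methoxy group on the neighbouring ring carbon. That carbon is drawn as a stereocentre on both sides. B7 and C2 are both bonded to O9, so H7 passes between two neighbours of O9.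

B: And the name of the step?

A: The step drawn here, read from left to right, is a hydride shift from boron to carbon in the Lewis adduct of a borane and a carbonyl compound.

B: Fix the conventions for energies and bond orders from here on.

A: Unless something else is named, an energy here is an electronic energy at B3LYP-D3(BJ)/def2-SVP in the gas phase, and a barrier is counted from the minimum at the reactant end of the path. Charges are IAO charges and bond orders are Wiberg bond orders in the IAO basis.

B: Where on the path does the transition state lie?

A: The transition state comes at 5% of the stretch of the path in which the bonds change.

B: How high does the calculation put the barrier?

A: The calculation finds a barrier in electronic energy above the minimum at the reactant end of the path at B3LYP-D3(BJ)/def2-SVP in the gas phase that comes to 15.7 kcal/mol. Beside it stands a barrier in electronic energy above the minimum at the reactant end of the path at ωB97M-V/def2-TZVP//B3LYP-D3(BJ)/def2-SVP in the gas phase that comes to 14.2 kcal/mol.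

B: Look at H7 at that place: how far does it stand from C2 and from B7?

A: At 5% of the stretch of the path in which the bonds change the electronic energy at B3LYP-D3(BJ)/def2-SVP in the gas phase is 15.7 kcal/mol above the minimum at the reactant end of the path, with H7-C2 at 2.07 Å (bond order 0.07), B7-H7 at 1.25 Å (0.87).

B: How far have the changes in B7-H7 and H7-C2 come at the transition state?

A: Judged by how far the bond changes have come at the transition state, 7% on average (under 40% early, over 60% late), the transition state is early; the per cent of the stretch says where it lies on the way, which is another measure.

B: Follow H7 along the path. What do H7-C2 and B7-H7 show toward the close of the stretch?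

A: At 99% of the stretch of the path in which the bonds change the electronic energy at B3LYP-D3(BJ)/def2-SVP in the gas phase is 10.9 kcal/mol below the minimum at the reactant end of the path, with H7-C2 at 1.12 Å (bond order 0.89), B7-H7 at 2.02 Å (0.04). The point at 99% of that stretch is not the path's end: its energy stands 24.9 kcal/mol above the minimum at the product end of the path. The step has a reaction energy of -35.8 kcal/mol in electronic energy between the minima at the two ends of the path at B3LYP-D3(BJ)/def2-SVP in the gas phase.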